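`CCC(=O)[N-:7][N+:3](C)=[CH2:6].COC[C:2]#[CH:1]`

Bonds at C6, C1, N7 and C2 have to be made and broken in `CCC(=O)[N-:7][N+:3](C)=[CH2:6].COC[C:2]#[CH:1]>>CCC(=O)[N:7]1[N:3](C)[CH2:6][CH:1]=[C:2]1COC`. As drawn, from left to right, this step is a 1,3-dipolar cycloaddition of an azomethine imine to an alkyne.

What are the two molecules? The azomethine imine is `CCC(=O)[N-:7][N+:3](C)=[CH2:6]`: N7 carries the negative formal charge and a propanoyl group, N3 carries the positive formal charge and a methyl group, and C6 is a methylene end double-bonded to N3. The alkyne is `COC[C:2]#[CH:1]`: C1 is its terminal carbon and bears a hydrogen, and C2 bears a methoxymethyl group.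

Which bonds change? C6-C1 forms between the methylene end and the terminal carbon. N7-C2 forms between the nitrogen with the propanoyl group and the carbon with the methoxymethyl group. C6-N3 drops to a single bond. C1-C2, a triple bond in the alkyne, stands as a double bond in the product.

What comes out? The product is `CCC(=O)[N:7]1[N:3](C)[CH2:6][CH:1]=[C:2]1COC`, a neutral molecule with no formal charge on N3 or N7. Its ring has five members: N7, N3, C6, C1 and C2.

Every barrier is taken from the separated molecules; no structure was relaxed in a solvent model: each such model acts on the gas-phase geometries as they are; the level is B3LYP-D3(BJ)/def2-SVP throughout, and the kind of energy is electronic. This step's barrier stands at 6.4 kcal/mol in the gas phase and at 7.6 kcal/mol in a conductor-like polarizable continuum model of toluene, a shift of +1.2 kcal/mol with the change of medium. Looking at all 187 counted steps of this class, the barrier shifts by a median of +1.7 kcal/mol, in eight of ten steps by +1.0 kcal/mol to +3.0 kcal/mol; this step, itself counted, lies within that span. Where a further step of this class comes in, the barrier in the gas phase plus 1.7 kcal/mol serves as the estimate of the one in the conductor-like model of toluene; that estimate has a margin of 1.3 kcal/mol (so far does the span reach from its median); the margin speaks of the shift alone and leaves open whether the continuum model is right; with 1.3 kcal/mol of margin on 1.7 kcal/mol, eight cases of ten share the sign of the shift, while its size runs from +1.0 kcal/mol to +3.0 kcal/mol. On the present step 6.4 kcal/mol plus 1.7 kcal/mol comes out at 8.1 kcal/mol, and the calculation in the conductor-like model of toluene has 7.6 kcal/mol; the two lie 0.5 kcal/mol apart, inside the margin; the barrier in the gas phase, left as it is, lies 1.2 kcal/mol from the value computed in the conductor-like model of toluene.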